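`[H]/N=[C:5]1\[O:2][CH2:4][C:8]1(C)C`

A: The ring in which the bonds change has four atoms: O2, C4, C8 and C5. It is the ring of the reactant `[H]/N=[C:5]1\[O:2][CH2:4][C:8]1(C)C` itself. C5 carries the imine nitrogen outside the ring, C8 carries two methyl groups, and C4 is a methylene group between O2 and C8.

B: And the products?

A: `C[C:8](C)=[C:5]=N` and `[CH2:4]=[O:2]`. Two ring bonds on opposite sides are cut: C8-C4 breaks, and O2-C5 breaks. The other two ring bonds are kept: C8-C5 rises to a double bond, and C4-O2 rises to a double bond.

B: One breaking bond joins two carbons, the other joins carbon and oxygen. How long is each at the saddle point, and which has come further?

A: A word on the source of the numbers.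

Bond orders (Wiberg, IAO basis) and IAO charges are ours, at B3LYP-D3(BJ)/def2-SVP on the geometries of the data set of Grambow, Pattanaik and Green, as is any energy named at that level. The saddle point and the energies at B97-D3/def2-mSVP are that set's own: electronic energies in the gas phase, each side as the set optimised it, the molecules of a side together as one complex. The set checked that the motion of the imaginary mode fits the bonds that change, and it reports no path followed down from the saddle point.

A: For reference, the ring has a C8-C4 distance of 1.55 Å in the reactant and an O2-C5 distance of 1.39 Å. The optimised saddle point shows C8-C4 at 1.92 Å and O2-C5 at 2.22 Å at the transition state.

B: Lengths of different kinds of bond are awkward to set side by side. What do the bond orders say?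

A: The bond order of C8-C4 at the transition state, 0.50, is larger than that of O2-C5, 0.19. As shares of the change: C8-C4 has made 52% of its change in bond order at the transition state, and O2-C5 has made 82% of its change in bond order. In short, at the transition state, O2-C5 is further along than C8-C4.

B: How even is that, as a single figure?

A: The calculation finds a synchronicity of 0.77 at the transition state.

B: And the two bonds that are kept?

A: They show a C8-C5 bond order of 1.25 at the transition state and a C4-O2 bond order of 1.37.

B: If the bond from O2 to C5 is the one further along, what charge does the oxygen carry?

A: The charges are -0.38 e on O2 in the reactant and -0.60 e on O2 at the transition state. Its former partner has 0.35 e on C5 in the reactant and 0.38 e on C5 at the transition state.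

B: Where does the saddle point lie between the two sides?

A: The two breaking bonds have made 67% of their change in bond order on average, and the saddle point is late.

B: Is the mode there a single one?

A: Yes, the structure has a single imaginary frequency of 718i cm-1.

B: Now the energies. How high is the climb?

A: The ring opening comes with a barrier of 58.3 kcal/mol above the reactant.

B: How do the two sides compare?

A: The step has a 23.3 kcal/mol reaction energy.

B: And the way back?

A: The back reaction faces a reverse barrier of 35.0 kcal/mol above the products' complex. A second calculation, at the more reliable ωB97M-V/def2-TZVP//B3LYP-D3(BJ)/def2-SVP, gives this step a forward barrier of 66.8 kcal/mol.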